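Here is the problem as it is set. We are given the step `C=[C:6]=[C:8](O)[C:1](N)(N)[OH:4]>>C=[C:6]([OH:4])[C:8](O)=[C:1](N)N`, in which a hydroxyl group changes its carbon inside one molecule. We are asked how high the barrier is and what the reaction energy is. The convention for the answer: what follows is electronic energy at B3LYP-D3/TZVP in the gas phase wherever nothing else is named, with each barrier counted from the reactant as the data set optimised it on its own. The RGD1 data set gives the energies, at B3LYP-D3/TZVP; ours, on the set's geometries, are the bond orders and charges, at B3LYP-D3(BJ)/def2-SVP; the set assigned the saddle point to this reaction with a trained classifier, and it reports no path followed from it at a DFT level. The data set lists this step in the opposite direction: the side told here as the reactant is the one that it lists as the product, and the barrier told here is counted from the data set's own energies of the saddle point and of that side.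

Let us read the structures. In the reactant `C=[C:6]=[C:8](O)[C:1](N)(N)[OH:4]` we have an allene whose central carbon is C6. Its neighbour C8 carries a hydroxyl group and is bonded to C1. C1 is a saturated carbon with two amino groups and the hydroxyl oxygen O4. In the product `C=[C:6]([OH:4])[C:8](O)=[C:1](N)N` the oxygen O4 sits on C6, and C1 is an alkene carbon that keeps both amino groups. Between the two pictures, then, C1-O4 breaks and C6-O4 forms. As drawn, C8-C1 rises to a double bond and C8-C6 drops to a single bond. The hydroxyl keeps its hydrogen, so the whole group is what changes place. The reacting atoms are C1, C8, C6 and O4, and they form a ring of four atoms at the saddle point.

What kind of transition state is this, and how high does it lie? A forecaster who saw only the structures reasoned that the two amino groups on C1 should make the loss of O4 from that carbon easy. It reasoned that the positive charge developing on C1 would be spread over both nitrogen lone pairs. The forecaster thought that the hydroxyl on C8 and the allene pi system could carry the matching electron surplus, but it was mistaken about that hydroxyl, which is a pi donor and not a pi acceptor. The forecaster pictured a polarised arrangement, with a hydroxide-like oxygen bridging C1 and C6. It reasoned that this push and pull should bring the barrier down, and that the four-membered bridge would keep some of it in place. On the distances, the forecaster expected both carbon-oxygen contacts to be stretched. It reasoned that the breaking contact should be the longer one, since the cation at C1 would be better stabilised than the new bond at C6 would be developed.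

Now we go to the geometry of the saddle point. On the breaking bond: the blind forecast of 2.05 Å for C1-O4 at the transition state was 0.11 Å too short, which counts as a hit. On the forming bond: the forecast of 1.95 Å for C6-O4 was 0.02 Å too long, which counts as a hit.

How far has each bond come? A word on terms: by bond order is meant the Wiberg bond order in the IAO basis, by charge the IAO charge, at B3LYP-D3(BJ)/def2-SVP on the data set's geometries. The calculation gives C1-O4 with a bond order of 0.25 at the transition state and C6-O4 with a bond order of 0.39. As shares of the change: C1-O4 has made 75% of its change in bond order, and C6-O4 has made 37% of its change in bond order. On the carbon skeleton the calculation gives C8-C1 with a bond order of 1.01 and C8-C6 with a bond order of 1.68. For the polarity we look at the charges, where the calculation gives C1 with a charge of 0.38 e, O4 with a charge of -0.72 e and C6 with a charge of 0.08 e.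

That leaves the energies. For the climb the calculation gives a barrier of 46.0 kcal/mol in electronic energy at B3LYP-D3/TZVP in the gas phase (above the reactant as the data set optimised it on its own). On the height: the blind forecast of 29.0 kcal/mol for the barrier in electronic energy at B3LYP-D3/TZVP in the gas phase (above the reactant as the data set optimised it on its own) was 17.0 kcal/mol too low. Between the two sides the calculation gives a reaction energy of -21.6 kcal/mol in electronic energy at B3LYP-D3/TZVP in the gas phase (between the molecules of the two sides, each as the data set optimised it on its own). For the way back the calculation gives a 67.6 kcal/mol reverse barrier in electronic energy at B3LYP-D3/TZVP in the gas phase (above the product as the data set optimised it on its own).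

In short: a barrier of 46.0 kcal/mol in electronic energy at B3LYP-D3/TZVP in the gas phase (above the reactant as the data set optimised it on its own); a reaction energy of -21.6 kcal/mol in electronic energy at B3LYP-D3/TZVP in the gas phase (between the molecules of the two sides, each as the data set optimised it on its own).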